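Before any calculation, a forecaster saw the structures, the bonds that change, the level, the medium and the question asked, and it saw no number. The step is drawn as `C/[N:4]=[C:6](C)/[CH:7]=[C:9](/C)[O:3][C:2](=O)C1CC1>>C[N:4](/[C:6](C)=[CH:7]\[C:9](C)=[O:3])[C:2](=O)C1CC1`. The step drawn here, read from left to right, is a 1,5-shift of an acyl group from oxygen to nitrogen.

On the left side, N4 carries a methyl group and is doubly bonded to C6. C6 carries a methyl group and is joined to C7, and C7 is doubly bonded to C9. C9 carries a methyl group and the oxygen O3, and O3 is bonded to the acyl carbon C2, which also bears a carbonyl oxygen and a cyclopropyl ring. On the right side, N4 is bonded to its methyl group, to C6 and to C2, and O3 is the ketone oxygen on C9. N4-C2 forms and O3-C2 breaks, so the acyl group moves between the two ends of the chain N4, C6, C7, C9, O3. C6-C7 rises to a double bond and C9-O3 rises to a double bond, while N4-C6 and C7-C9 each drop to a single bond.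

The forecaster mistakenly reasoned that the lone pair on N4 was conjugated through C6, C7 and C9 to O3, though that lone pair lies in the plane of the imine, outside the π system. It reasoned that N4 could reach C2 with ease once the chain closed onto the acyl carbon. The forecaster pictured both bonds changing at that one carbon in a single passage through a tetrahedral-like arrangement. The forecaster judged N4 a reasonably basic nucleophile and the enol ester an activated partner. The forecaster expected a gas-phase acyl transfer of this kind to cost the usual price of such a passage. At the transition state, N4-C2 should still be long. The breaking O3-C2 bond should be clearly stretched as well. The forecaster expected the transition state to be central along the path.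

How high is the climb? For the heights, energies are given in electronic energy at B3LYP-D3(BJ)/def2-SVP in the gas phase, unless something else is named, and a barrier is counted from the reactant at its lowest located minimum. The balance of the whole step is a reaction energy of -12.0 kcal/mol in electronic energy between the separate, relaxed molecules of the two sides at B3LYP-D3(BJ)/def2-SVP in the gas phase. One estimate of the climb from the calculation is a 3.9 kcal/mol barrier in electronic energy above the reactant at its lowest located minimum at PBE0-D3(BJ)/def2-SVP//B3LYP-D3(BJ)/def2-SVP in the gas phase. Another is a 4.9 kcal/mol barrier in electronic energy above the reactant at its lowest located minimum at PBE0-D3(BJ)/def2-TZVP//B3LYP-D3(BJ)/def2-SVP in the gas phase. A third is a 6.2 kcal/mol barrier in electronic energy above the reactant at its lowest located minimum at ωB97X-D/def2-SVP//B3LYP-D3(BJ)/def2-SVP in the gas phase. The reference value is a 5.8 kcal/mol barrier in electronic energy above the reactant at its lowest located minimum at B3LYP-D3(BJ)/def2-SVP in the gas phase. The blind forecast of 24.0 kcal/mol for the barrier in electronic energy above the reactant at its lowest located minimum at B3LYP-D3(BJ)/def2-SVP in the gas phase lies 18.2 kcal/mol over the calculated value.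

What happens at the acyl carbon? The product end of the path has an N4-C2 distance of 1.42 Å at the product end of the path, and the optimised saddle point has an N4-C2 distance of 1.88 Å at the transition state. The forecast of 1.88 Å for N4-C2 is exactly the calculated value and counts as a hit. The reactant end of the path has an O3-C2 distance of 1.37 Å at the reactant end of the path, and the saddle point has an O3-C2 distance of 1.51 Å at the transition state. For the leaving oxygen, the forecast of 1.78 Å for O3-C2 is 0.27 Å longer than the calculated value.

The electrons come next, and the charges are IAO charges and the bond orders are of Wiberg's kind, in the IAO basis. The reactant end of the path has N4 with a charge of -0.30 e at the reactant end of the path, and the transition state has N4 with a charge of -0.21 e at the transition state. The reactant end of the path has C2 with a charge of 0.54 e at the reactant end of the path, and the transition state has C2 with a charge of 0.51 e at the transition state. The reactant end of the path has O3 with a charge of -0.33 e at the reactant end of the path, and the transition state has O3 with a charge of -0.35 e at the transition state.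

The saddle point shows N4-C2 with a bond order of 0.43 and O3-C2 with a bond order of 0.73. Along the chain, the same structure shows C6-C7 with a bond order of 1.20 and C9-O3 with a bond order of 1.19. Its remaining two bonds appear as N4-C6 with a bond order of 1.62 and C7-C9 with a bond order of 1.55. N4-C2 has made 40% of its change in bond order. O3-C2 has made 26% of its change in bond order. On average the two forming and breaking bonds stand at 33% of their change in bond order, and the structure has a synchronicity of 0.80 at the transition state. Now the place of the saddle point on the path. The blind forecast that the transition state would be central does not hold: the transition state is early.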